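`CC(=O)[N-:9][N+:2](C)=[CH2:8].C[CH:4]=[CH2:6]>>CC(=O)[N:9]1[N:2](C)[CH2:8][CH2:6][C@@H:4]1C`

`CC(=O)[N-:9][N+:2](C)=[CH2:8].O=[N+]([O-])[CH:4]=[CH2:6]>>CC(=O)[N:9]1[N:2](C)[CH2:8][CH2:6][C@H:4]1[N+](=O)[O-]`

One class holds both reactions shown: taken from left to right as drawn, either one is a 1,3-dipolar cycloaddition of an azomethine imine to an alkene.

The methyl member and the nitro member share one left-hand partner, the azomethine imine `CC(=O)[N-:9][N+:2](C)=[CH2:8]`. Its N9 carries the acetyl group and a negative charge, and its N2 carries a positive charge and is double-bonded to the methylene carbon C8. Beside it stands an alkene with a methylene end, C6, and a substituted carbon, C4: `C[CH:4]=[CH2:6]` in the methyl member, `O=[N+]([O-])[CH:4]=[CH2:6]` in the nitro member. Each right-hand side is one molecule, built on a five-membered ring with two neighbouring nitrogens. For the methyl member that molecule is `CC(=O)[N:9]1[N:2](C)[CH2:8][CH2:6][C@@H:4]1C`, and for the nitro member it is `CC(=O)[N:9]1[N:2](C)[CH2:8][CH2:6][C@H:4]1[N+](=O)[O-]`. The right-hand side has two bonds that the left-hand side lacks: C8-C6 and N9-C4. C8-N2 drops to a single bond, and C6-C4 drops to a single bond. The formal charges on N2 and N9 are gone. The one group that is changed stands on C4: methyl in the methyl member, and nitro, bound through its nitrogen, in the nitro member. On the left-hand side it sits on an alkene carbon, and on the right-hand side on a ring carbon bonded to N9. On both sides it is attached directly to an atom whose bonds change.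

Structures are not part of the comparison: reactants and products are the gas-phase ones in both media; which member has the lower, that is the more negative, reaction energy is said only for differences above 1.0 kcal/mol; what is compared throughout is the electronic reaction energy at B3LYP-D3(BJ)/def2-SVP; for both members the reaction energy is taken between the separate, relaxed molecules of the two sides, right-hand side less left-hand side.

The methyl member's reaction energy in the gas phase amounts to -49.0 kcal/mol, the nitro member's to -50.7 kcal/mol: a difference of 1.7 kcal/mol, and the nitro member lies lower.

In a conductor-like polarizable continuum model of acetonitrile the methyl member shows a reaction energy of -46.2 kcal/mol, the nitro member one of -47.5 kcal/mol: a difference of 1.3 kcal/mol, and the nitro member lies lower.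

On paper, the nitro member's reaction forwards and the methyl member's backwards add up to an exchange, whose energy is the nitro member's reaction energy less the methyl member's.

On going from the gas phase to the conductor-like model of acetonitrile the reaction energy of the methyl member shifts by +2.8 kcal/mol, the one of the nitro member by +3.2 kcal/mol; with its sign, the difference is -1.7 kcal/mol before and -1.3 kcal/mol after the change, 0.4 kcal/mol apart.

For 288 counted pairs from 303 reactions of the class, a reaction energy shifts by 5.5 kcal/mol in the median, a difference by 0.8 kcal/mol (sizes only); eight in ten differences change by 1.6 kcal/mol at most; of 200 pairs with a lower member in the gas phase, that member is still the lower in the conductor-like model of acetonitrile in 165, the other one in 3, and the call is too close in 32; the pairs counted for the class include this pair.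

On a further pair from this class, take the difference in the conductor-like model of acetonitrile to be its value in the gas phase: within 1.6 kcal/mol of that value eight times out of ten; the lower member stays the lower in 165 of 200 pairs that can be ranked; for a single reaction energy the median shift is 5.5 kcal/mol: at least twice a difference's 0.8 kcal/mol; what is measured is the change of medium, not the error of the continuum model.

This pair: a change of 0.4 kcal/mol in the difference, within the 1.6 kcal/mol that covers eight pairs in ten; the ranking is the same both times: the nitro member lies lower in the gas phase and in the conductor-like model of acetonitrile.

How often such an estimate holds was counted on some computed cases of the class; for further cases it may hold less often.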